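The forecaster thought at once of the acetate group, and you should look there too. Here is the step: `c1cc(ccc1OC)-c1c(C#N)c(nc(S[C@H]2[C@H](O)[C@@H](O)[C@H:4](O)[C@@H:6]([O:2][C:5](=[O:1])C)O2)c1C#N)N>>O(C)c1ccc(-c2c(c(N)nc(c2C#N)S[C@H]2[C@@H]([C@H]([C:4](O)=[CH:6]O2)O)O)C#N)cc1.C[C:5](=[O:2])[OH:1]`

In kind, the step is a loss of acetic acid from an acetate.

Read it with me. The acetate is attached to C6 through O2, with C5 as its carbonyl carbon and O1 as its carbonyl oxygen. C6 also carries the ring oxygen, and its neighbour C4 carries a hydroxyl group and H4. What must change? O1-H4 forms, while C6-O2 and C4-H4 break. C6-C4 rises to a double bond in the ring. In the acetic acid, O2-C5 turns into a double bond and C5-O1 falls to a single bond.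

What did the forecaster make of that? The forecaster pictured O1 reaching across to take H4 from C4 in one concerted thermal move. It reasoned that charge separation in the gas phase must be carried entirely within the cyclic array. The ring oxygen on C6 should stabilise cationic character at that carbon as the acetate leaves, and that should lower the barrier. The forecaster thought the hydroxyl group on C4 should help slightly too.

What pulls the other way? The forecaster argued that the ring should restrict the geometry, because the acetate must reach a hydrogen on the adjacent carbon. It reasoned that the hydroxyl groups and the sulfur-bearing carbon should slightly destabilise cationic character. The forecaster concluded with one figure for the barrier.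

And the geometry? The forecaster expected C6-O2 to be far along at the saddle point, since cleavage should come first. The forecaster expected C4-H4 to be only moderately stretched there, since proton transfer should be under way but behind.

Now to the calculation.

The energies and coordinates are those of the neural network potential OrbMol v2. The potential approximates ωB97M-V with def2-TZVPD. Each electronic energy carries a correction from a small network trained on related steps at the potential's target DFT level.

Before any energy, note that numbers mean gas-phase electronic energy, measured from the reactant-side minimum.

So how high is it? The saddle point comes with a barrier of 45.8 kcal/mol. The blind forecast of 40.0 kcal/mol for the barrier lies 5.8 kcal/mol under the calculated value. The barrier comes from one initial conformer.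

What about the step as a whole? Here you get a reaction energy of 7.9 kcal/mol from start to end of the path, the products lying together as one complex.

Now look at the bond that forms. The computed structures have O1-H4 at 1.40 Å at the saddle point and an O1-H4 distance of 0.98 Å at the end of the path.

How do you read how far each bond has come? GFN2-xTB provided the bond orders, of Wiberg's kind. The forming bond carries an O1-H4 bond order of 0.30 at the saddle. Inside the acetate unit you find a C5-O1 bond order of 1.38 and an O2-C5 bond order of 1.54. Between the two ring carbons there is a C6-C4 bond order of 1.26.

Take C6-O2 now. This bond shows a C6-O2 bond order of 0.14. Its distances are a C6-O2 distance of 1.41 Å at the path's start and a C6-O2 distance of 2.29 Å at the saddle. The guess of 2.20 Å for C6-O2 is 0.09 Å shorter than the calculated value.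

What of C4-H4? The computed saddle point shows a C4-H4 bond order of 0.53. For the distances you have C4-H4 of length 1.09 Å at the start of the path and a C4-H4 distance of 1.26 Å at the saddle. The forecast of 1.30 Å for C4-H4 is 0.04 Å longer than the calculated value. The electronic energies hold no zero-point energy, while a hydrogen moves in this step.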